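`CC[C@:9]1(c2ccc(F)cc2)[CH2:2][C:3](=O)[O:1]1`

Which groups sit on the reacting atoms? C9 carries an ethyl group and a phenyl ring with fluorine para to the point of attachment, and it is the one stereocentre of the reactant. C2, its neighbour in the ring, is a methylene. C3 is the carbonyl carbon of the lactone, and O1 is the ring oxygen that links C3 to C9.

What stands on the two sides? The step as drawn is `CC[C@:9]1(c2ccc(F)cc2)[CH2:2][C:3](=O)[O:1]1>>CC[C:9](c1ccc(F)cc1)=[CH2:2].O=[C:3]=[O:1]`. On the left is one molecule, a lactone with a four-membered ring. On the right are two: the alkene `C=C(CC)c1ccc(F)cc1` and carbon dioxide `O=C=O`. As drawn, from left to right, this step is a loss of carbon dioxide from a beta-lactone ([2+2] cycloreversion to an alkene).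

Which bonds are gone? C2-C3 breaks and C9-O1 breaks, both of them bonds of the ring. C3, O1 and the carbonyl oxygen make up the carbon dioxide, and C9 and C2 stand in the alkene.

What is new on the product side? C2-C9 rises to a double bond, the one of the alkene. O1-C3 rises to a double bond in the carbon dioxide.

What stands at the new double bond? The fluorinated phenyl ring sits directly on it at C9, and C9 is no stereocentre in the alkene. C2 is its methylene end.

The class is one in which one molecule becomes two; geometries, harmonic frequencies and energies are all computed at B3LYP-D3(BJ)/def2-SVP in the gas phase; both reaction energies are differences between the separate, relaxed molecules of the two sides, product side less reactant side. This step has an electronic reaction energy of -7.4 kcal/mol; with zero-point energy it stands at -9.8 kcal/mol: a correction of -2.4 kcal/mol. Every vibration keeps some energy even at absolute zero, its zero-point energy; two molecules made from one have fewer vibrations together than the one had. Class aside, over 8,144 computed steps in which one molecule becomes two, none larger than 24 non-hydrogen atoms, the correction has a median of -3.8 kcal/mol, and four in five lie between -5.0 kcal/mol and -2.4 kcal/mol; so a step of no known class is estimated by its electronic reaction energy less 3.8 kcal/mol, with 1.4 kcal/mol as the margin. In this class by itself 172 steps are counted: a median correction of -2.6 kcal/mol, with four in five from -3.2 kcal/mol to -2.3 kcal/mol; this step lies inside that range. The class's rule gives a further step's reaction energy with zero-point energy as its electronic reaction energy less 2.6 kcal/mol, give or take 0.6 kcal/mol (how far that range reaches from its median); it is the correction's spread that the margin measures: how accurate the reaction energy is at this level is another matter. On this step, by the count of molecules alone, -7.4 kcal/mol less 3.8 kcal/mol gives -11.2 kcal/mol, 1.4 kcal/mol from the computed -9.8 kcal/mol: inside the count's margin of 1.4 kcal/mol. With the class known, -7.4 kcal/mol less 2.6 kcal/mol comes to -10.0 kcal/mol, which leaves 0.2 kcal/mol to the computed -9.8 kcal/mol, inside the class's margin of 0.6 kcal/mol; on this step the class's rule is the closer of the two.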